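What can be read off the drawings? The acetoxymethyl member is `CC(=O)OC[C:6]1=[C:4](F)[C:5](=[O:2])[C:8](=[O:9])[O:1]1` and the 4-fluorophenyl member is `Fc1ccc([C:6]2=[C:4](F)[C:5](=[O:2])[C:8](=[O:9])[O:1]2)cc1`. Both molecules are five-membered rings with two adjacent carbonyl groups. In each, C4 bears a fluorine and C6 bears the group that varies. The acetoxymethyl reaction as drawn is `CC(=O)OC[C:6]1=[C:4](F)[C:5](=[O:2])[C:8](=[O:9])[O:1]1>>CC(=O)OC[C:6]([C:4](F)=[C:5]=[O:2])=[O:1].[C-:8]#[O+:9]`, and the 4-fluorophenyl member is drawn the same way: O1-C8 breaks, C8-C5 breaks, and carbon monoxide leaves. C6 is bonded to O1, and the varied group therefore stands next to a reacting atom. Can a group in that position alter the barrier?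

The forecaster reasoned that loosening O1-C8 would leave partial positive character on C6. It thought that an aryl ring could spread this character over its pi system. It judged that the acetoxymethyl group could offer no such conjugation. The ester oxygen was thought to pull against the electron deficiency at C6. The forecaster expected the 4-fluorophenyl member to have the lower barrier by a gap it could name.

Unless something else is named, an energy here is an electronic energy at ωB97M-V/def2-TZVP on geometries from B3LYP-D3(BJ)/def2-SVP in the gas phase and a barrier is counted from the reactant at its lowest located minimum. The blind forecast that the 4-fluorophenyl member would have the lower barrier does not hold: the barrier in electronic energy above the reactant at its lowest located minimum at ωB97M-V/def2-TZVP//B3LYP-D3(BJ)/def2-SVP in the gas phase for the 4-fluorophenyl member, 33.2 kcal/mol, is higher than that for the acetoxymethyl member, 28.1 kcal/mol. On the size of the gap, the blind forecast of 2.5 kcal/mol for the gap by which the 4-fluorophenyl member would lie below the other, both barriers taken in electronic energy above the reactant at its lowest located minimum at ωB97M-V/def2-TZVP//B3LYP-D3(BJ)/def2-SVP in the gas phase, came out 7.6 kcal/mol too large. How do the two barriers stand from one member to the other? The barrier in electronic energy above the reactant at its lowest located minimum at ωB97M-V/def2-TZVP//B3LYP-D3(BJ)/def2-SVP in the gas phase of the acetoxymethyl member lies 5.1 kcal/mol below that of the 4-fluorophenyl member.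

Two barriers leave open what happens at the transition states. Each has to be examined. Charges are IAO charges and bond orders are Wiberg bond orders in the IAO basis, at B3LYP-D3(BJ)/def2-SVP. Where on the path does each transition state stand? The transition state is late in both members. How much of the bond change has been made there? The mean share of their change in bond order that the two breaking bonds have made at the transition state of the acetoxymethyl member, 73%, is smaller than that at the transition state of the 4-fluorophenyl member, 79%. A mean can hide a difference between two bonds. O1-C8 is the bond next to C6, and C8-C5 is its partner in the step. For the acetoxymethyl member, at the transition state of the acetoxymethyl member, O1-C8 is further along than C8-C5. How evenly do the two bonds change in each member? The optimised structures have a synchronicity of 0.87 at the transition state of the acetoxymethyl member and a synchronicity of 0.92 at the transition state of the 4-fluorophenyl member.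

What about charge? Three atoms carry the breaking bonds, and each can be checked in turn. The charge on O1 at the transition state of the acetoxymethyl member, -0.40 e, is more positive than that at the transition state of the 4-fluorophenyl member, -0.43 e. The carbon shared by both breaking bonds comes next: the charge on C8 at the transition state of the acetoxymethyl member, 0.27 e, is more positive than that at the transition state of the 4-fluorophenyl member, 0.23 e. At the other end of C8-C5, the charge on C5 at the transition state of the 4-fluorophenyl member, 0.42 e, and that at the transition state of the acetoxymethyl member, 0.40 e, are about the same.

Where does each step end, once carbon monoxide has gone? The reaction energy in electronic energy between the separate, relaxed molecules of the two sides at ωB97M-V/def2-TZVP//B3LYP-D3(BJ)/def2-SVP in the gas phase for the acetoxymethyl member, 19.8 kcal/mol, is lower than that for the 4-fluorophenyl member, 23.2 kcal/mol. One check remains: the barriers with the method used for the geometries. The barrier in electronic energy above the reactant at its lowest located minimum at B3LYP-D3(BJ)/def2-SVP in the gas phase for the 4-fluorophenyl member, 35.9 kcal/mol, is higher than that for the acetoxymethyl member, 28.4 kcal/mol.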